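Two bonds have to be made in `C/[N+:3]([O-:4])=[CH:8]/C1CC1.C[C:1]#[C:6]C(F)F>>C[N:3]1[O:4][C:6](C(F)F)=[C:1](C)[C@H:8]1C1CC1`: C8-C1 and O4-C6. Neither exists in the partners as drawn. The nitrone `C/[N+:3]([O-:4])=[CH:8]/C1CC1` carries a methyl group on N3 and a cyclopropyl group on C8, with a formal positive charge on N3 and a formal negative charge on O4. N3 is joined to C8 by a double bond and to O4 by a single bond. The alkyne `C[C:1]#[C:6]C(F)F` links C1, which bears a methyl group, to C6, which bears a difluoromethyl group, through a triple bond. The drawing pairs C8 with C1 and O4 with C6. Beside the two new bonds, C8-N3 drops to a single bond and C1-C6 drops to a double bond, while N3-O4 is drawn single on both sides. The product `C[N:3]1[O:4][C:6](C(F)F)=[C:1](C)[C@H:8]1C1CC1` has a five-membered ring running through N3, O4, C6, C1 and C8, with the double bond between C6 and C1. The difluoromethyl group stands on C6 and the methyl group on C1, and the cyclopropyl ring on C8 is drawn unchanged. Every atom of both partners reappears in the product.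

The step drawn here, read from left to right, is a 1,3-dipolar cycloaddition of a nitrone to an alkyne.

In what comes next, energies are given in electronic energy at B3LYP-D3(BJ)/def2-SVP in the gas phase and a barrier is counted from the complex of the two partners, unless something else is named. Likewise, by bond order is meant the Wiberg bond order in the IAO basis, by charge the IAO charge.

Where do the pairs C8, C1 and O4, C6 stand near the start? 2% of the way along the stretch of the path in which the bonds change, the electronic energy at B3LYP-D3(BJ)/def2-SVP in the gas phase lies 8.7 kcal/mol above the complex of the two partners; C8-C1 measures 2.73 Å (bond order 0.05), O4-C6 measures 2.46 Å (0.06). Where does the transition state lie? 43% of the stretch of the path in which the bonds change lies before the transition state. How high does it stand? The calculation finds an 18.1 kcal/mol barrier at B3LYP-D3(BJ)/def2-SVP in the gas phase, in electronic energy, above the complex of the two partners for it. Beside that figure stands a 19.7 kcal/mol barrier at ωB97M-V/def2-TZVP//B3LYP-D3(BJ)/def2-SVP in the gas phase, in electronic energy, above the complex of the two partners. At the transition state the reacting atoms C8, N3, O4, C6 and C1 form a ring of five atoms.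

How far have C8-C1 and O4-C6 come at that saddle point? The two forming bonds have made 32% of their change in bond order at the transition state, on average: by that measure (under 40% early, over 60% late) it is early; where it lies on the way, in per cent of the stretch, is another measure. Along the path the bonds change in one stage.

The atoms to read again are C8, C1, O4 and C6. 96% of the way along the stretch of the path in which the bonds change, the electronic energy at B3LYP-D3(BJ)/def2-SVP in the gas phase lies 21.7 kcal/mol below the complex of the two partners; C8-C1 measures 1.59 Å (bond order 0.93), O4-C6 measures 1.46 Å (0.95). The point at 96% of that stretch is not the path's end: its energy stands 15.8 kcal/mol above the minimum at the product end of the path. The step as a whole has a -37.5 kcal/mol reaction energy at B3LYP-D3(BJ)/def2-SVP in the gas phase, in electronic energy, between the minima at the two ends of the path.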